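The bonds to be made and broken are read off the labels of `C[CH:7]=[CH2:6].CN[CH2:1][NH2:9]>>[H]/[N:9]=[CH:1]\NC.C[CH2:7][CH3:6]`. The steps of one class all share one pattern of changing bonds between the same elements; in this step two carbon-hydrogen bonds form, a carbon-hydrogen bond breaks, a hydrogen-nitrogen bond breaks, a carbon-nitrogen single bond becomes a double bond and a carbon-carbon double bond becomes a single bond; the members are steps that start from two molecules, taken from a public data set and computed anew. The class takes in which changing bonds share an atom and leaves out all else in a structure; in size the members go up to 10 non-hydrogen atoms.

Two molecules stand on the left. The first is propene, where C7 is the internal alkene carbon, bearing a methyl group and one hydrogen, and C6 is the methylene end. The second is an open chain with one carbon between two nitrogens: C1 is a methylene carbon bearing H1, a second hydrogen, a methylamino group and the amino nitrogen N9, and N9 bears H9 and a second hydrogen. Four of the six changing bonds are bonds to hydrogen. H1 starts on C1 and ends on C7: H1-C1 breaks and C7-H1 forms. H9 starts on N9 and ends on C6: H9-N9 breaks and C6-H9 forms. C1-N9 rises to a double bond, and C7-C6 drops to a single bond. At the saddle point the reacting atoms C7, H1, C1, N9, H9 and C6 form a ring of six atoms. One product has a new double bond between C1 and N9, with C1 bearing one hydrogen and the methylamino group, and N9 bearing one hydrogen. The other is propane, with H1 new on C7 and H9 new on C6.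

Measured from the separated molecules, the two barriers share one level, B3LYP-D3(BJ)/def2-SVP in the gas phase, which also gave geometries and harmonic frequencies; in this class two molecules meet at the saddle point. A barrier with zero-point energy is the electronic barrier plus the change in the energy that vibrations retain at absolute zero. -3.4 kcal/mol: that is the correction of this step, whose barrier is 36.0 kcal/mol in electronic energy and 32.6 kcal/mol with zero-point energy. 51 steps counted for the class: a median correction of -3.2 kcal/mol, four in five between -3.7 kcal/mol and -2.8 kcal/mol; this step's correction lies inside that range. With 3.2 kcal/mol taken off, the electronic barrier met the barrier with zero-point energy within 0.5 kcal/mol in at least four of five counted steps; the same serves for a further step of the class. Tried on this step: 36.0 kcal/mol with 3.2 kcal/mol taken off comes to 32.8 kcal/mol; the calculation gives 32.6 kcal/mol: 0.2 kcal/mol off, inside the margin.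

How often such an estimate holds was counted on some computed cases of the class; for further cases it may hold less often.

B3LYP-D3(BJ)/def2-SVP puts this step's electronic barrier too low: on the same geometries ωB97M-V/def2-TZVP gives 46.6 kcal/mol.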